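Question: for the cleavage `C=[C:6]1[C:9](=O)[C:7](C)(C)[C:4]1(C)C>>C[C:7](C)=[C:4](C)C.C=[C:6]=[C:9]=O`, how high is the barrier, how long are the two breaking bonds at the saddle point, and where between the two sides does the saddle point stand?

On seeing the structures, the forecaster thought of a ketene adding to an alkene, read in the reverse direction. The reactant `C=[C:6]1[C:9](=O)[C:7](C)(C)[C:4]1(C)C` is a four-membered ring that carries a carbonyl group, an exocyclic methylene group and four methyl groups. Between reactant and products, C7-C9 breaks and C4-C6 breaks. The products are the alkene `C[C:7](C)=[C:4](C)C` and the cumulene `C=[C:6]=[C:9]=O`.

The forecaster reasoned that in the addition the carbonyl carbon C9 would bond to the alkene more tightly than C6. For the cleavage it therefore expected C4-C6 to be stretched a long distance at the saddle point, while C7-C9 should remain partly bonded. The forecaster argued that a stretched C4-C6 would leave a tertiary centre at C4, supported by two methyl groups. It reasoned that the developing character at C6 would be conjugated with the exocyclic methylene group and with the carbonyl group, but it was mistaken about the methylene group, as the orbital freed at C6 lies at right angles to the exocyclic π bond. For the barrier, the forecaster assumed that the cumulene would be a high-energy product, so that the cleavage should cost energy. It expected the reverse addition to need a further amount, and it guessed the forward barrier by putting the two amounts on top of each other. The forecaster concluded that a reaction costing energy should have a saddle point that looks like the separated fragments, and it therefore guessed a late transition state.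

The energies are electronic energies at B3LYP-D3/TZVP in the gas phase, each side as the set optimised it, each molecule on its own: the energies and the saddle point come from the RGD1 data set, which assigned the saddle point to this reaction with a trained classifier and reports no path followed from it at a DFT level. Ours are the bond orders (Wiberg, IAO basis) and the IAO charges, at B3LYP-D3(BJ)/def2-SVP on the set's geometries.

The geometry comes before the energies. In the optimised saddle point the reacting atoms form a ring of four atoms, with C7-C9 at 1.83 Å at the transition state. On this bond next to the carbonyl carbon: the forecast of 1.85 Å for C7-C9 was 0.02 Å too long, which counts as a hit. The other breaking bond of the ring appears as C4-C6 at 2.50 Å. The forecast of 2.50 Å for C4-C6 was exactly right, which counts as a hit.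

The energies are next. For the cleavage the calculation finds a reaction energy of 37.9 kcal/mol. The back reaction has a reverse barrier of 14.6 kcal/mol above the separate products. The forward climb comes out as a barrier of 52.5 kcal/mol above the reactant. As to its height, the blind forecast of 55.0 kcal/mol for the barrier was 2.5 kcal/mol too high.

What remains is how far the bonds have changed at the saddle point. In terms of bond order, C7-C9 has made 42% of its change in bond order at the transition state, and C4-C6 has made 77% of its change in bond order. On average the two breaking bonds stand at 59% of their change in bond order. Regarding the position of the saddle point between the two sides, the blind forecast that the transition state would be late does not hold: the saddle point is central.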